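`C/[CH:9]=[CH:6]/[CH:8]=[CH:4]/C#N.FC(F)(F)[CH:1]=[O:3]`

What does replacing the cyano group on C4 by a methoxy group do to the exo ring closure of a methyl-capped diene with the aldehyde `[O:3]=[CH:1]C(F)(F)F`?

The two dienes as drawn are `C/[CH:9]=[CH:6]/[CH:8]=[CH:4]/C#N`, the cyano member, and `C/[CH:9]=[CH:6]/[CH:8]=[CH:4]/OC`, the methoxy member. Each has a methyl group on C9 and the varied group on C4. The aldehyde carbon C1 carries a trifluoromethyl group and is the same in both members. Two bonds form: C4-C1 and C9-O3. C8-C6 rises to a double bond, while C4-C8, C6-C9 and C1-O3 drop to single bonds. The change therefore sits directly on an atom that gains a bond, and the group at the other diene end stays as it is.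

The forecaster reasoned that the trifluoromethyl group would pull density from the carbonyl, and that the barrier would depend on how well the diene could act as the electron donor. The forecaster expected the methoxy group to raise the diene's occupied frontier orbital. It reasoned that the oxygen lone pair would also support positive character at C4. The forecaster expected the cyano group to leave both partners electron-poor across a wide frontier orbital gap. It concluded that the methoxy member would have the clearly lower barrier.

The level is ωB97M-V/def2-TZVP//B3LYP-D3(BJ)/def2-SVP in the gas phase and the energies are given in electronic energy, unless something else is named; a barrier is counted from the separated molecules. On the order of the two members, the blind forecast that the methoxy member would have the lower barrier does not hold: the barrier in electronic energy above the separated molecules at ωB97M-V/def2-TZVP//B3LYP-D3(BJ)/def2-SVP in the gas phase for the cyano member, 17.7 kcal/mol, is lower than that for the methoxy member, 19.7 kcal/mol. The blind forecast of 6.0 kcal/mol for the gap by which the methoxy member would lie below the other, both barriers taken in electronic energy above the separated molecules at ωB97M-V/def2-TZVP//B3LYP-D3(BJ)/def2-SVP in the gas phase, came out 8.0 kcal/mol too large. Read from one member to the other, the barrier in electronic energy above the separated molecules at ωB97M-V/def2-TZVP//B3LYP-D3(BJ)/def2-SVP in the gas phase of the cyano member lies 2.0 kcal/mol below that of the methoxy member.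

Next come the two transition states, each exo with a ring of six reacting atoms. The bond to ask about is C4-C1, at the carbon that bears the varied group, and then C9-O3, at the methyl end. By bond order is meant the Wiberg bond order in the IAO basis, at B3LYP-D3(BJ)/def2-SVP. For these two forming bonds, the two members are about the same in the C4-C1 distance, the C9-O3 distance, the share of its change in bond order that C4-C1 has made and the share of its change in bond order that C9-O3 has made, all at the transition state.

The step ends in the six-membered rings of `C[C@H]1C=C[C@@H](C#N)[C@H](C(F)(F)F)O1` and `CO[C@@H]1C=C[C@H](C)O[C@H]1C(F)(F)F`. For these two products, the reaction energy in electronic energy between the separate, relaxed molecules of the two sides at ωB97M-V/def2-TZVP//B3LYP-D3(BJ)/def2-SVP in the gas phase for the methoxy member, -30.7 kcal/mol, is lower than that for the cyano member, -29.6 kcal/mol.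

A second look at the two barriers closes the answer: the barrier in electronic energy above the separated molecules at B3LYP-D3(BJ)/def2-SVP in the gas phase for the cyano member, 11.8 kcal/mol, is lower than that for the methoxy member, 13.1 kcal/mol.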